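`c1ccc(O/[CH:2]=[CH:1]/[O:5][CH2:4][C:6]#[CH:3])cc1>>c1ccc(O[C@@H:2]([CH:3]=[C:6]=[CH2:4])[CH:1]=[O:5])cc1`

`CCOC(=O)/[CH:2]=[CH:1]/[O:5][CH2:4][C:6]#[CH:3]>>CCOC(=O)[C@H:2]([CH:3]=[C:6]=[CH2:4])[CH:1]=[O:5]`

Read from left to right, both reactions drawn here are of one class: each is a propargyl Claisen-type [3,3]-sigmatropic rearrangement to an allene.

What stays the same in both reactions is a chain of six atoms. C2 carries a double bond to C1, C1 is bonded to the ether oxygen O5, O5 to the methylene carbon C4, C4 to C6, and C6 carries a triple bond to the terminal carbon C3. The two ends of this chain are the atoms that meet: the C2-C3 bond forms and the O5-C4 bond breaks in the same step, and at the transition state the reacting atoms form a ring of six atoms. Within that ring, C1-O5 rises to a double bond, C2-C1 drops to a single bond, C4-C6 rises to a double bond, and the triple bond C6-C3 becomes a double bond. One group is changed, and it sits on C2, an atom that gains a bond. In the phenoxy member, C2 bears a phenyl ring through an oxygen atom; in the ethoxycarbonyl member, it bears the carbonyl carbon of an ethyl ester. Each product keeps that group on C2, now a saturated carbon bonded to C1 and C3. There, C1 and O5 make up an aldehyde group, and C3, C6 and C4 make up an allene ending in the methylene carbon C4.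

The numbers compared are electronic energies in the gas phase; one set of geometries, from B3LYP-D3(BJ)/def2-SVP, serves both levels; a gap is called only where it is larger than 1.0 kcal/mol; the two barriers have one kind of zero: the reactant at its lowest located minimum. The phenoxy member's barrier stands at 27.2 kcal/mol and the ethoxycarbonyl member's at 32.6 kcal/mol at B3LYP/def2-SVP; between the two lies a gap of 5.4 kcal/mol, the phenoxy member being the lower. At B3LYP-D3(BJ)/def2-SVP, the phenoxy member has a barrier of 24.0 kcal/mol and the ethoxycarbonyl member one of 30.2 kcal/mol, a gap of 6.2 kcal/mol with the phenoxy member as the lower. From B3LYP/def2-SVP to B3LYP-D3(BJ)/def2-SVP the phenoxy member's barrier moves by -3.2 kcal/mol and the ethoxycarbonyl member's by -2.4 kcal/mol; the ethoxycarbonyl member's barrier less the phenoxy member's makes a gap of +5.4 kcal/mol before the change and of +6.2 kcal/mol after, a move of 0.8 kcal/mol. Among 79 counted pairs that 54 reactions of the class form, by size, the median move is 2.8 kcal/mol for a barrier and 0.6 kcal/mol for a gap, and eight gaps of ten move by 0.9 kcal/mol or less; of the 65 pairs whose gap is called at B3LYP/def2-SVP, the order is kept at B3LYP-D3(BJ)/def2-SVP by 59, turned round by none and too close to call for 6; the count holds this pair too. For a further pair of this class, the estimate of the gap at B3LYP-D3(BJ)/def2-SVP is the gap at B3LYP/def2-SVP, to within 0.9 kcal/mol in eight cases of ten; the barriers themselves move at least twice as far: 2.8 kcal/mol in the median against 0.6 kcal/mol; the 0.9 kcal/mol comes from the spread of the gaps' moves and holds nothing of the error of either level. For this pair the gap's move is 0.8 kcal/mol: within the 0.9 kcal/mol of eight in ten; and the order stands: the lower barrier is the phenoxy member's at B3LYP/def2-SVP and at B3LYP-D3(BJ)/def2-SVP.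

How often such an estimate holds was counted on some computed cases of the class; for further cases it may hold less often.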